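Look first at the ring partner, `O=c1o[cH:7][cH:9][cH:6][c:4]1C(F)(F)F`, a six-membered lactone. Its C4 carries a trifluoromethyl group and stands next to the carbonyl carbon, and C7 is bonded to the ring oxygen. Now you add an alkyne. Here is the trifluoromethyl member as drawn: `O=c1o[cH:7][cH:9][cH:6][c:4]1C(F)(F)F.FC(F)(F)[C:2]#[CH:5]>>O=C1O[C@H:7]2[CH:9]=[CH:6][C@:4]1(C(F)(F)F)[CH:5]=[C:2]2C(F)(F)F`. And here is the methoxy member: `O=c1o[cH:7][cH:9][cH:6][c:4]1C(F)(F)F.CO[C:2]#[CH:5]>>CO[C:2]1=[CH:5][C@@:4]2(C(F)(F)F)C(=O)O[C@@H:7]1[CH:9]=[CH:6]2`. What differs between the two? The group on C2, and nothing else. C5, the other alkyne carbon, carries a hydrogen. C2 forms a new bond to C7, and C5 forms a new bond to C4. The varied group sits directly on an atom of a forming bond.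

What would you expect from these structures? The forecaster reasoned, mistakenly, that the two groups around C4 made it the electrophilic end of the ring; that end is in fact C7. A methoxy group on C2 should push electron density onto C5 and, on that mistaken view of the ring, should bring a match of polarities with C4. That supposed match should hold the barrier down. The forecaster thought the trifluoromethyl alkyne would offer no such match. It expected the methoxy member to have the lower barrier, and it guessed a size for the gap.

What follows is electronic energy at ωB97M-V/def2-TZVP on geometries from B3LYP-D3(BJ)/def2-SVP in the gas phase wherever nothing else is named, with each barrier counted from the separated molecules. The blind forecast that the methoxy member would have the lower barrier does not hold: the barrier in electronic energy above the separated molecules at ωB97M-V/def2-TZVP//B3LYP-D3(BJ)/def2-SVP in the gas phase for the trifluoromethyl member, 18.9 kcal/mol, is lower than that for the methoxy member, 20.8 kcal/mol. Now the size of the gap. The blind forecast of 5.0 kcal/mol for the gap by which the methoxy member would lie below the other, both barriers taken in electronic energy above the separated molecules at ωB97M-V/def2-TZVP//B3LYP-D3(BJ)/def2-SVP in the gas phase, came out 6.9 kcal/mol too large. In the calculation, the barrier in electronic energy above the separated molecules at ωB97M-V/def2-TZVP//B3LYP-D3(BJ)/def2-SVP in the gas phase of the methoxy member lies 1.9 kcal/mol above that of the trifluoromethyl member. Beside that stands a second comparison: the barrier in electronic energy above the separated molecules at B3LYP-D3(BJ)/def2-SVP in the gas phase for the trifluoromethyl member, 14.3 kcal/mol, is lower than that for the methoxy member, 16.6 kcal/mol.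

What do you find at the two transition states? One convention for the bonds comes in here: the bond orders are of Wiberg's kind, in the IAO basis, at B3LYP-D3(BJ)/def2-SVP. The transition state is early in both members. The varied group stands on C2. The next bond to ask about is the one that C2 forms to C7. C7-C2 at the transition state of the methoxy member, 2.13 Å, is shorter than that bond at the transition state of the trifluoromethyl member, 2.18 Å. And the bond at the other alkyne carbon? C4-C5 at the transition state of the methoxy member, 2.37 Å, is longer than that bond at the transition state of the trifluoromethyl member, 2.28 Å.

Now take each member on its own. C4-C5 at the transition state of the trifluoromethyl member, 2.28 Å, is longer than C7-C2, 2.18 Å. C7-C2 and C4-C5 are about equally far along at the transition state of the trifluoromethyl member. Turn to the methoxy member: C7-C2 at the transition state of the methoxy member, 2.13 Å, is shorter than C4-C5, 2.37 Å.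

How far have the two bonds come on average? The mean share of their change in bond order that the two forming bonds have made at the transition state of the trifluoromethyl member, 33%, and that at the transition state of the methoxy member, 32%, are about the same. How evenly do they change? The synchronicity at the transition state of the trifluoromethyl member, 0.95, is larger than that at the transition state of the methoxy member, 0.88. And where does the step end? The reaction energy in electronic energy between the separate, relaxed molecules of the two sides at ωB97M-V/def2-TZVP//B3LYP-D3(BJ)/def2-SVP in the gas phase for the trifluoromethyl member, -45.9 kcal/mol, is higher than that for the methoxy member, -50.8 kcal/mol.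

And the C4-C5 distance at the transition state, does it go along with the barrier?

In this pair the lower barrier in electronic energy above the separated molecules at ωB97M-V/def2-TZVP//B3LYP-D3(BJ)/def2-SVP in the gas phase goes with the shorter C4-C5 distance at the transition state.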